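Student: In this step, how long are the forming and breaking bonds at the saddle point, and how large is the barrier?

Tutor: Let us begin with the drawing: `[C@@]1(O)([C@H:3](C(=O)Nc2ccccc21)O)c1ccc(OC)cc1.[N:2]1([O:4])C(c2ccccc2C1=O)=O>>c12ccccc1NC(=O)[C:3](O)[C@@]2(O)c1ccc(OC)cc1.c1cc2c(cc1)C(=O)[N:2]([OH:4])C2=O`

The drawing shows a hydrogen atom transfer to the phthalimide N-oxyl radical.

Now read the two partners. The substrate has a six-membered ring that holds an amide group and is fused to a benzene ring. C3 is a member of that ring and carries H3 and a hydroxyl group. One neighbour of C3 is the amide carbonyl carbon. The other neighbour is a ring carbon bearing a second hydroxyl group and the methoxyphenyl group. In the phthalimide oxyl, O4 is the radical oxygen on N2, and N2 stands between two carbonyl groups.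

Comparing the two sides of the drawing, C3-H3 breaks and H3-O4 forms. In the product, C3 is drawn as a radical centre and O4 carries the former H3. So what is open? How long are these two bonds at the saddle point, what happens to the bond between N2 and O4, which is drawn single on both sides, and what does the step cost?

For reference, the computation returns C3-H3 at 1.10 Å at the reactant end, and H3-O4 at 0.99 Å at the path's product end. Between these two pictures, the computed structure has H3-O4 at 1.26 Å and C3-H3 at 1.31 Å at the saddle.

And the bond between N2 and O4? Here the computed lengths are N2-O4 at 1.25 Å at the start of the path, N2-O4 at 1.32 Å at the saddle point and N2-O4 at 1.36 Å at the product end of the path.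

That leaves the energies. For these, gas-phase electronic energy is meant, measured from the two partners' complex. The source of structures and energies is the neural network potential OrbMol v2. The potential was built to copy ωB97M-V/def2-TZVPD. Each electronic energy holds a correction from a small network taught on similar steps at the potential's target DFT level.

How high is the step, and where does it finish? The computation shows an activation barrier of 22.8 kcal/mol. Next comes a -3.3 kcal/mol reaction energy from start to end of the path, the products lying together as one complex. One arrangement and conformer of the partners was followed, and a lower one is not ruled out. Electronic energies include no zero-point energy, while a hydrogen moves in this step. The drawing leaves out a hydrogen bond from the former H3 to a carbonyl oxygen (two bonds from C3), present at the end.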